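How does this nitrone react with this imine, bond by bond, and how high is the barrier?

Good question; let us take it slowly and begin at the reactant end of the path, with the two partners as drawn. One is `C=C/[CH:8]=[N+:4](/C)[O-:9]`, the other is `FC(F)(F)[N:1]=[CH2:7]`, and the structure they give is `C=C[C@@H:8]1[N:4](C)[O:9][CH2:7][N:1]1C(F)(F)F`. The step drawn here, read from left to right, is a 1,3-dipolar cycloaddition of a nitrone to an imine.

Read the nitrone atom by atom. C8 carries a vinyl group and a hydrogen, and it is joined by a double bond to N4. N4 bears a methyl group and a positive formal charge, and it is joined by a single bond to O9, which bears the negative formal charge. In the imine, N1 carries the trifluoromethyl group and is joined by a double bond to C7, a methylene end.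

Now compare these with the structure on the right. Two new bonds form: C8-N1 and O9-C7. Go round the ring: C8 is joined to N4, N4 to O9, O9 to C7, C7 to N1, and N1 back to C8, so a ring of five atoms closes. C8-N4 drops to a single bond, and N1-C7 drops to a single bond. The vinyl group stays on C8, the methyl group on N4 and the trifluoromethyl group on N1.

One word on the numbers we will meet: energies are given in electronic energy at B3LYP-D3(BJ)/def2-SVP in the gas phase, unless something else is named, and a barrier is counted from the complex of the two partners. In the same way, charges are IAO charges and bond orders are Wiberg bond orders in the IAO basis.

Keep your eyes on the two pairs of atoms, C8 with N1 and O9 with C7. In the calculation, 50% into the stretch of the path in which the bonds change, the electronic energy at B3LYP-D3(BJ)/def2-SVP in the gas phase stands at 16.2 kcal/mol above the complex of the two partners; C8-N1 is 2.35 Å long (bond order 0.22), O9-C7 is 1.73 Å long (0.58).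

Where does the transition state that forms C8-N1 and O9-C7 lie? The transition state comes at 54% of the stretch of the path in which the bonds change.

How high is the barrier to forming C8-N1 and O9-C7? The calculation gives a barrier of 16.3 kcal/mol in electronic energy above the complex of the two partners at B3LYP-D3(BJ)/def2-SVP in the gas phase. Beside it stands a barrier of 15.5 kcal/mol in electronic energy above the complex of the two partners at ωB97M-V/def2-TZVP//B3LYP-D3(BJ)/def2-SVP in the gas phase.

How far have C8-N1 and O9-C7 changed at the transition state? The two forming bonds have made 45% of their change in bond order at the transition state, on average: by that measure (under 40% early, over 60% late) it is central; where it lies on the way, in per cent of the stretch, is another measure. The path has a single stage.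

Turn once more to C8-N1 and O9-C7. On the computed path, 74% into the stretch of the path in which the bonds change, the electronic energy at B3LYP-D3(BJ)/def2-SVP in the gas phase stands at 12.0 kcal/mol above the complex of the two partners; C8-N1 is 2.02 Å long (bond order 0.51), O9-C7 is 1.52 Å long (0.84).

The point at 74% of that stretch is not the path's end: its energy stands 20.3 kcal/mol above the minimum at the product end of the path. The computed step as a whole has a reaction energy of -8.3 kcal/mol in electronic energy between the minima at the two ends of the path at B3LYP-D3(BJ)/def2-SVP in the gas phase. The transition state computed for this step is the exo one; the endo one lies lower in energy.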